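Both reactions start from the same dipole, `[CH2-]/[N+](C)=C/C(C)=O`, and in both an alkene adds across its two carbon ends. The methyl member is drawn as `CC(=O)/[CH:5]=[N+:2](\C)[CH2-:6].C[CH:1]=[CH2:7]>>CC(=O)[C@@H:5]1[N:2](C)[CH2:6][CH2:7][C@H:1]1C`, the cyanomethyl member as `CC(=O)/[CH:5]=[N+:2](\C)[CH2-:6].N#CC[CH:1]=[CH2:7]>>CC(=O)[C@H:5]1[N:2](C)[CH2:6][CH2:7][C@@H:1]1CC#N`. In each of them C5-C1 forms and C6-C7 forms, so a ring closes through N2. The carbonyl group on C5 and the methyl group on N2 are common to both.

Exactly one thing has been changed: the group on C1. In `[CH2:7]=[CH:1]C` it is methyl, and in `[CH2:7]=[CH:1]CC#N` it is cyanomethyl, with the cyano group joined to C1 through a methylene carbon. C1 is itself an atom that forms a new bond. The change sits directly on a reacting atom.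

What has to be known? Does this group alter the barrier at all, and by how much? Does it touch C5-C1, the bond at its own carbon, or does it reach C6-C7 as well? Does the charge on C1 differ between the members? Where does each reaction end?

Any energy needs its terms named: energies are given in electronic energy at ωB97M-V/def2-TZVP//B3LYP-D3(BJ)/def2-SVP in the gas phase and a barrier is counted from the separated molecules, unless something else is named. In the calculation, going from the methyl member to the cyanomethyl member lowers the barrier in electronic energy above the separated molecules at ωB97M-V/def2-TZVP//B3LYP-D3(BJ)/def2-SVP in the gas phase by 3.4 kcal/mol, from 4.6 kcal/mol to 1.2 kcal/mol.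

A barrier is one number. What do the two transition states look like? The charges are IAO charges and the bond orders are of Wiberg's kind, in the IAO basis, at B3LYP-D3(BJ)/def2-SVP. How long is C5-C1 in each member, and how does it stand beside C6-C7? C6-C7 at the transition state of the methyl member, 2.23 Å, is shorter than C5-C1, 2.53 Å, and C5-C1 at the transition state of the cyanomethyl member, 2.52 Å, is longer than C6-C7, 2.23 Å. Do these distances and the charges around them set the members apart? The two members are about the same in the C5-C1 distance, the C6-C7 distance, the charge on C5, the charge on C6 and the charge on C7, all at the transition state. Where on the path do the two transition states stand? The transition state is early in both members.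

The charge on C1 stands outside that list, and C1 carries the changed group. The charge on C1 at the transition state of the methyl member, -0.13 e, is more positive than that at the transition state of the cyanomethyl member, -0.16 e.

And the far end of the step? The reaction energy in electronic energy between the separate, relaxed molecules of the two sides at ωB97M-V/def2-TZVP//B3LYP-D3(BJ)/def2-SVP in the gas phase for the methyl member, -61.2 kcal/mol, is higher than that for the cyanomethyl member, -63.1 kcal/mol.

One check remains, on the method: how does the pair of barriers look at the level of the geometries? The barrier in electronic energy above the separated molecules at B3LYP-D3(BJ)/def2-SVP in the gas phase for the methyl member, 0.9 kcal/mol, is higher than that for the cyanomethyl member, -2.7 kcal/mol.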